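`C=[C:2](O)[O:1][C:9](=O)[NH2:3]`

The bonds that have to be made and broken, and the one whose order changes, are C2-N3, C2-O1, C9-N3 and C9-O1 in `C=[C:2](O)[O:1][C:9](=O)[NH2:3]>>O=[C:9]=[O:1].C=[C:2](O)[NH2:3]`.

In this step a carbon-nitrogen bond forms, a carbon-nitrogen bond breaks, a carbon-oxygen bond breaks and a carbon-oxygen single bond becomes a double bond; the steps of its class, steps that start from one molecule, taken from two public data sets and computed anew, all share this pattern of bonds between the same elements.

For the class it counts which bonds change and which of them share an atom, nothing else in the molecule; no member has more than 10 non-hydrogen atoms.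

What is the starting molecule? `C=[C:2](O)[O:1][C:9]([NH2:3])=O` is a carbamate whose oxygen O1 links the carbonyl carbon C9 to C2. C2 carries a hydroxyl group and a double bond to a terminal methylene carbon. C9 carries the carbonyl oxygen and the amino group, which is N3 with its two hydrogens.

Which atoms take part? O1 stands between C2 and C9, and N3 is bonded to C9, so C2, O1, C9 and N3 form a chain whose two ends are unbonded in the reactant.

What happens to that chain? C9-N3 breaks and the new bond C2-N3 forms between the two ends. C2-O1 breaks as well, and C9-O1 rises to a double bond. At the saddle point C2, O1, C9 and N3 make up a ring of four atoms.

What comes out? Two molecules: carbon dioxide, `O=[C:9]=[O:1]`, in which C9 bears O1 and the former carbonyl oxygen by double bonds, and `C=[C:2]([NH2:3])O`, in which C2 now bears the amino group of N3 in place of O1.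

The two barriers are taken from the minimum at the reactant end of the path; one level serves throughout, B3LYP-D3(BJ)/def2-SVP in the gas phase, for geometries and harmonic frequencies too; in this class one molecule passes through the saddle point.

Zero-point energy is what a molecule's vibrations keep at absolute zero; a barrier takes in its change from starting point to saddle point.

This step's barrier goes from 57.5 kcal/mol in electronic energy to 56.0 kcal/mol with zero-point energy: by -1.5 kcal/mol.

In the 123 steps counted for this class the median correction is -1.9 kcal/mol, four in five from -2.9 kcal/mol to -1.2 kcal/mol; this step's correction lies inside that range.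

An estimate for a further step of the class: its electronic barrier with 1.9 kcal/mol taken off, give or take 1.0 kcal/mol; at least four counted steps in five bear that out.

Tried on this step: 57.5 kcal/mol with 1.9 kcal/mol taken off comes to 55.6 kcal/mol; the calculation gives 56.0 kcal/mol: 0.4 kcal/mol off, inside the margin.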